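Which bonds have to be made and which broken in `COC[C:5](=[O:8])[CH:4]=[C:6]=[O:3].[CH:7]#[CH:9]>>COC[c:5]1[o:8][cH:7][cH:9][c:6](=[O:3])[cH:4]1`? Nothing has to be broken outright; the two bonds to make are O8-C7 and C6-C9. As drawn, from left to right, this step is a [4+2] cycloaddition of an alpha-oxoketene with an alkyne to a 4H-pyran-4-one. Start with the left side. The ketene unit runs O3, C6, C4: C6 carries O3 and C4 by double bonds, and C4 bears one hydrogen. C4 is joined to C5, a ketone carbon with O8 as its carbonyl oxygen. What else sits on C5? A methoxymethyl group. The partner is ethyne: C7 and C9 are joined by a triple bond, and each bears one hydrogen. What do the new bonds do? O8 gains C7 as a second neighbour, and C9 becomes bonded to C6. The product on the right is a molecule with a six-membered ring. Walk round it and you meet O8, C7, C9, C6, C4 and C5, with C6 as the carbonyl carbon of the ring. Write that ring with localised double bonds and you can read off the remaining changes. O8-C5 drops to a single bond, and C4-C6 drops to a single bond. C5-C4 rises to a double bond, and C7-C9 drops to a double bond. Electronic energies in the gas phase are used throughout; by reaction energy is meant the difference between the separate, relaxed molecules of the two sides; one set of geometries, optimised at B3LYP-D3(BJ)/def2-SVP, serves both levels. This step's reaction energy reads -60.5 kcal/mol at B3LYP-D3(BJ)/def2-SVP and -53.4 kcal/mol at B3LYP-D3(BJ)/def2-TZVP; the shift is +7.1 kcal/mol. Within the class, over 277 counted steps, the shift has its median at +7.7 kcal/mol; +7.0 kcal/mol to +8.8 kcal/mol holds eight of ten; among those counted, this step lies inside that span. With a further step of this class in hand, its reaction energy at B3LYP-D3(BJ)/def2-SVP plus 7.7 kcal/mol stands for the one at B3LYP-D3(BJ)/def2-TZVP, usually to within 1.1 kcal/mol, that span's farthest reach from its median; the margin is on the shift between the two levels alone, not on how accurate either level is. Applied to this step, the rule turns -60.5 kcal/mol into -52.8 kcal/mol (plus 7.7 kcal/mol); the calculation at B3LYP-D3(BJ)/def2-TZVP has -53.4 kcal/mol, 0.6 kcal/mol away, inside the margin.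

How often such an estimate holds was counted on some computed cases of the class; for further cases it may hold less often.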